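Three bonds decide the drawn change in `c1cc([N:5]=[C:3]=[N:8]c2ccncc2)ccn1.[O:7]=[CH:6][OH:10]>>c1cc([NH:5]/[C:3](=[N:8]/c2ccncc2)[O:7][CH:6]=[O:10])ccn1`: N5-H10 and C3-O7 form, and O10-H10 breaks. As drawn, from left to right, this step is an addition of a carboxylic acid to a carbodiimide over a ring of six, giving the O-acylisourea. Partner A is `[C:3](=[N:5]c1ccncc1)=[N:8]c1ccncc1`, which bears C3, N5 and N8, and partner B is `[O:7]=[CH:6][OH:10]`, which bears H10, C6, O7 and O10.

In partner A, C3 stands between N5 and N8, doubly bonded to each, and each nitrogen carries a pyridine ring. In partner B, C6 carries the doubly bonded O7 and the hydroxyl oxygen O10, and O10 holds H10. The two new bonds therefore land on neighbouring atoms of partner A, and the two oxygens involved share C6. The oxygens also trade roles as drawn: O7-C6 drops to a single bond and C6-O10 rises to a double bond, while N5-C3 drops to a single bond.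

Two things stay open in the drawing. How long are the three bonds at the saddle point, and does the transfer of the hydrogen run as one movement? The optimised transition state has lengths of 1.24 Å for N5-H10 and 2.03 Å for C3-O7 and 1.24 Å for O10-H10 at the transition state. For comparison, the path starts from O10-H10 measuring 1.00 Å at the reactant end of the path and arrives at N5-H10 measuring 1.02 Å at the product end of the path and C3-O7 measuring 1.41 Å.

Bond orders are Wiberg bond orders in the IAO basis and charges are IAO charges, at B3LYP-D3(BJ)/def2-SVP. How far has each bond come? The saddle point carries N5-H10 with a bond order of 0.47 at the transition state, O10-H10 with a bond order of 0.39 and C3-O7 with a bond order of 0.27. In terms of progress, N5-H10 has made 51% of its change in bond order, and O10-H10 has made 51% of its change in bond order. For the carbon-oxygen bond, C3-O7 has made 29% of its change in bond order. Along the path N5-H10 and O10-H10 change together, and N5-H10 and O10-H10 are about equally far along at the transition state. The three forming and breaking bonds have made 44% of their change in bond order on average at the transition state, and the transition state is central. The path has a single stage.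

What moves as the system crosses the saddle point? The motion there comes with a single imaginary frequency of 1041i cm-1. In that mode, of the stretching of the three forming and breaking bonds in the imaginary mode, O10-H10 makes up 52%, and of the stretching of the three forming and breaking bonds in the imaginary mode, C3-O7 makes up 1%.

Which partner gives electrons? Partner A has given up 0.12 e of charge at the transition state, and partner B has taken up 0.12 e of charge at the transition state.

The remaining questions concern energies, and unless something else is named, an energy here is a free energy (low modes after Grimme, 1 atm) at ωB97M-V/def2-TZVP on geometries from B3LYP-D3(BJ)/def2-SVP in the gas phase and a barrier is counted from the separated molecules. What does it cost, in electronic energy, to bend each partner into its shape at the saddle point? The electronic distortion energy of partner A at B3LYP-D3(BJ)/def2-SVP in the gas phase, 18.1 kcal/mol, is smaller than that of partner B, 27.4 kcal/mol. Against this cost stands an electronic interaction energy of -43.8 kcal/mol between the two distorted partners at the transition state at B3LYP-D3(BJ)/def2-SVP in the gas phase.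

How high is the step? The calculation arrives at a barrier that comes to 20.0 kcal/mol above the separated molecules, in free energy (low modes after Grimme, 1 atm) at ωB97M-V/def2-TZVP//B3LYP-D3(BJ)/def2-SVP in the gas phase. Where does it end? The computed end of the step comes with a reaction energy that comes to -1.9 kcal/mol between the separate, relaxed molecules of the two sides, in free energy (low modes after Grimme, 1 atm) at ωB97M-V/def2-TZVP//B3LYP-D3(BJ)/def2-SVP in the gas phase.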